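Study notes, starting with the groups at the reacting atoms, read straight off the drawing: `CC(=O)[N-:8]/[N+:3](C)=[N:4]/C.C/[CH:7]=[CH:2]/CC#N>>CC(=O)[N:8]1[N:3](C)[N:4](C)[C@H:2](CC#N)[C@H:7]1C`.

As drawn, from left to right, this step is a 1,3-dipolar cycloaddition of an azimine to an alkene.

The azimine is a chain of three nitrogens: N8, N3, N4. N8 carries the formal negative charge and an acetyl group, bonded through the carbonyl carbon. N3, the middle atom, carries the formal positive charge and a methyl group. N4 carries a methyl group of its own and is double-bonded to N3. The alkene is trans as drawn: C7 bears a methyl group and one hydrogen, and C2 bears one hydrogen and a cyanomethyl group, with a methylene carbon linking C2 to the cyano group. Two bonds form: N4-C2 and N8-C7. N4-N3 drops to a single bond, and C2-C7 drops to a single bond as well. The product is a five-membered ring of N8, N3, N4, C2 and C7, with no formal charge on any nitrogen, and C2 and C7 are stereocentres as drawn.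

A barrier is counted from the separated molecules; no structure was relaxed in a solvent model: each such model acts on the gas-phase geometries as they are; barriers are told in electronic energy, at B3LYP-D3(BJ)/def2-SVP. This step's numbers are for its exo transition state.

This step has a barrier of 6.7 kcal/mol in the gas phase and one of 9.2 kcal/mol in a conductor-like polarizable continuum model of toluene: the change of medium shifts the barrier by +2.5 kcal/mol.

In the class as counted, 203 steps, this change of medium moves the barrier by +2.3 kcal/mol in the median; +1.0 kcal/mol to +3.5 kcal/mol covers eight of ten steps; this step belongs to those counted and lies within that span.

Where a further step of this class comes in, to get the barrier in the conductor-like model of toluene, add 2.3 kcal/mol to the one in the gas phase; the margin that goes with the estimate is 1.3 kcal/mol, the farthest that the span runs from its median; the margin is as wide as the shift scatters in the class and says nothing of a model's accuracy; at 1.3 kcal/mol the margin is over half of the median's 2.3 kcal/mol: the rule says which way the barrier shifts rather than how far.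

This step's barrier by the rule is 6.7 kcal/mol plus 2.3 kcal/mol, which is 9.0 kcal/mol; the calculation in the conductor-like model of toluene gives 9.2 kcal/mol; the two lie 0.2 kcal/mol apart, inside the margin; with nothing added the gap would be 2.5 kcal/mol. With the geometries unchanged, a better level, ωB97M-V/def2-TZVP, gives this step a gas-phase barrier of 14.6 kcal/mol.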